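Trace the reaction `COC(=O)C[N+:6](=[CH2:5])[O-:1].Fc1ccccc1[C:7]#[CH:9]>>COC(=O)C[N:6]1[CH2:5][C:7](c2ccccc2F)=[CH:9][O:1]1` along its path from the reactant end to the product end.

On the left stands `COC(=O)C[N+:6](=[CH2:5])[O-:1]`. Its C5 is a methylene end, doubly bonded to N6. N6 carries the formal positive charge, and O1, bonded to N6, carries the formal negative charge. The third group on N6 is a methylene unit that leads to a methyl ester group. The partner is `Fc1ccccc1[C:7]#[CH:9]`. Its C7 bears an aryl ring, with fluorine on the ring carbon next to the one joined to C7, and C9, at the other end of the triple bond, bears a single hydrogen.

On the right stands `COC(=O)C[N:6]1[CH2:5][C:7](c2ccccc2F)=[CH:9][O:1]1`. This molecule is drawn with a five-membered ring that holds one oxygen, one nitrogen and three carbons. In that ring N6 is bonded to O1 and to C5, C5 is bonded to C7, and C9 is bonded to O1. Reading the two sides against each other, two bonds form: C5-C7 and O1-C9. C5-N6 drops to a single bond. C7-C9, a triple bond on the left, is drawn as a double bond on the right. The methylene unit with the ester group stays on N6, and the aryl ring stays on C7.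

The step drawn here, read from left to right, is a 1,3-dipolar cycloaddition of a nitrone to an alkyne.

Unless something else is named, barriers are counted from the complex of the two partners and given in electronic energy, in the gas phase, at B3LYP-D3(BJ)/def2-SVP. By bond order is meant the Wiberg bond order in the IAO basis.

The atoms to watch from here on are C5 and C7 on one side, O1 and C9 on the other. The point at 3% of the stretch of the path in which the bonds change has an electronic energy at B3LYP-D3(BJ)/def2-SVP in the gas phase of 7.1 kcal/mol above the complex of the two partners, with 2.73 Å for C5-C7 (bond order 0.06), 2.46 Å for O1-C9 (0.07).

Where does the transition state lie? The transition state comes at 41% of the stretch of the path in which the bonds change. Is that early or late? Early or late is judged here by the bond orders: on average the two forming bonds have come 30% of their way at the transition state (early under 40%, late over 60%), which makes it early; the place on the way, in per cent of the stretch, is a second measure.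

The climb to that saddle point comes out as a barrier of 13.9 kcal/mol at B3LYP-D3(BJ)/def2-SVP in the gas phase, in electronic energy, above the complex of the two partners. Beside it, the calculation gives a barrier of 16.8 kcal/mol at ωB97M-V/def2-TZVP//B3LYP-D3(BJ)/def2-SVP in the gas phase, in electronic energy, above the complex of the two partners.

At the saddle point, the eye goes back to C5, C7, O1 and C9. The point at 41% of the stretch of the path in which the bonds change has an electronic energy at B3LYP-D3(BJ)/def2-SVP in the gas phase of 13.9 kcal/mol above the complex of the two partners, with 2.27 Å for C5-C7 (bond order 0.30), 2.08 Å for O1-C9 (0.33).

Next, the path goes on beyond the point at 41% of that stretch: the energy there is still 61.5 kcal/mol above the minimum at the product end of the path. The step has a reaction energy of -47.6 kcal/mol at B3LYP-D3(BJ)/def2-SVP in the gas phase, in electronic energy, between the minima at the two ends of the path.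

Do C5-C7 and O1-C9 change together or one after the other? Along the path C5-C7 and O1-C9 change together.

And which of the two has come further at the transition state? At the transition state, C5-C7 and O1-C9 are about equally far along.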